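`Cc1nn(-c2ccc(Cl)cc2)c2c1[C:1](=[O:4])CC(C)(C)C2.[RuH:6]<-1<-2<-3<-4<-56(<-[c]7([cH]1[c]5([cH]4[c]2([cH]73)C)C)C)<-[NH:5](C)CC[O]6`

Start with what stays put: the pyrazole ring with its methyl group and its chlorophenyl group on nitrogen, the carbon ring fused to it, and the ring carbon holding a pair of methyl groups all come through unchanged. The arene on the metal stays too, and the same goes for the chain that links N5 to the oxygen bound to Ru6. Here is the step, a ketone meeting a ruthenium complex: `Cc1nn(-c2ccc(Cl)cc2)c2c1[C:1](=[O:4])CC(C)(C)C2.[RuH:6]<-1<-2<-3<-4<-56(<-[c]7([cH]1[c]5([cH]4[c]2([cH]73)C)C)C)<-[NH:5](C)CC[O]6>>Cc1nn(-c2ccc(Cl)cc2)c2c1[C@H:1]([OH:4])CC(C)(C)C2.[Ru:6]<-1<-2<-3<-4<-56([N:5](C)CC[O]6)<-[cH]6[c]1([cH]2[c]3(C)[cH]4[c]56C)C`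

What happens here is the reduction of a carbonyl group by a ruthenium hydride and the amine bound beside it. In the starting complex Ru6 bears mesitylene and an amino alkoxide, and the drawing also gives the metal a hydride, H6, and puts a hydrogen, H5, on N5. The neural network potential OrbMol v2 yielded structures and energies. On the other partner, C1 is the carbonyl carbon, bonded to O4, to a carbon of the pyrazole and to a methylene group of the fused ring. Now read the labels. As the drawing has it, C1-H6 and O4-H5 form while Ru6-H6 and N5-H5 break. In the drawn product C1 is a stereocentre with a hydroxyl group, and Ru6 holds N5 as an amido nitrogen.

The drawing leaves several things open. Do the partners stay together as one unit? How do they sit against each other on the way to that stereocentre? Do H6 and H5 cross in one motion, or does one go first? And does the step go uphill or downhill?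

Take the shapes in turn. The two drawn molecules lie together as a single complex at the start and at the end. No bond lengths are given for the start and the end, as too few were checked. In the arrangement computed, the aromatic ring on C1 points away from the ring ligand of Ru6.

Follow H6 first. Ru6-H6 stands at 1.93 Å at the top of the barrier, and C1-H6 is 1.22 Å at the top of the barrier. Then follow H5. N5-H5 stands at 1.15 Å at the top of the barrier, and at the top of the barrier O4-H5 measures 1.38 Å. Next come the heavy atoms around them. O4-C1 measures 1.33 Å at the top of the barrier, and Ru6-N5 is 2.11 Å at the top of the barrier. The paths of the hydrogens across their gaps read like this. The angle Ru6-H6-C1 is 149° at the top of the barrier, and the angle N5-H5-O4 measures 169° at the top of the barrier. Put these together for the picture. The hydride still bridges metal and carbon at the saddle point, nearer to carbon, while the proton is on the move. The question of order has a further branch. A stop on the way, at an ion pair in which only the hydride has moved, is not ruled out by this method, and it would mean a second saddle point.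

Now the energies. OrbMol v2 aims to copy ωB97M-V/def2-TZVPD, and a small network taught at this level on like steps corrected the electronic energies. The electronic energies contain no zero-point energy, while a hydrogen moves in this step. Barriers count from the first minimum, as gas-phase electronic energy. The path from the first minimum to the top crosses a 21.4 kcal/mol barrier. One arrangement and conformer of the partners was followed, and a lower one is not ruled out. The end lies 8.8 kcal/mol above the start. The remaining steps of the cycle were left out.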